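How far have the two new bonds come by the saddle point, and how high is the climb to reach it?

The step as drawn: `FC(F)[C:1]#[N+:2][S-:9].C[C:7](c1ncco1)=[O:3]>>C[C@@:7]1(c2ncco2)[S:9][N:2]=[C:1](C(F)F)[O:3]1`.

As drawn, from left to right, this step is a 1,3-dipolar cycloaddition of a nitrile sulfide to a carbonyl group.

Partner A is `FC(F)[C:1]#[N+:2][S-:9]`, which bears C1, N2 and S9, and partner B is `C[C:7](=[O:3])c1ncco1`, which bears O3 and C7.

Reading the drawing: in partner A, S9 is bonded to N2, N2 is triply bonded to C1, and C1 carries the difluoromethyl group. N2 has the formal plus charge and S9 the formal minus. In partner B, C7 is double-bonded to O3 and carries a methyl group and a ring. That ring is five-membered, with one oxygen and one nitrogen.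

Two bonds form: C1-O3 and S9-C7. O3-C7 drops to a single bond, and C1-N2 drops to a double bond. The product holds a new five-membered ring.

Open questions: how long are the new bonds at the saddle point, how far has each come, and which partner hands charge to the other?

The bond orders are of Wiberg's kind, in the IAO basis and the charges are IAO charges, at B3LYP-D3(BJ)/def2-SVP.

The optimised saddle structure has 1.87 Å for C1-O3 and 2.76 Å for S9-C7 at the transition state. For scale, the product carries a C1-O3 distance of 1.36 Å at the product end of the path and an S9-C7 distance of 1.90 Å. Back at the transition state, the new bonds show C1-O3 with a bond order of 0.36 at the transition state and S9-C7 with a bond order of 0.26. The old bonds show C1-N2 with a bond order of 2.20 and O3-C7 with a bond order of 1.48. On average the two forming bonds stand at 32% of their change in bond order.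

Where does that put the saddle point on the path? The saddle point is early. Along the path the bonds change in one stage.

Now the charge flow. Partner A has given up 0.06 e of charge at the transition state, and partner B has taken up 0.06 e of charge at the transition state. On the orbital side, the gap from the HOMO of partner B to the LUMO of partner A at B3LYP-D3(BJ)/def2-SVP, 5.8 eV, is larger than the gap from the HOMO of partner A to the LUMO of partner B at B3LYP-D3(BJ)/def2-SVP, 4.7 eV.

Next, the energies. What follows is free energy (low modes after Grimme, 1 atm) at ωB97M-V/def2-TZVP on geometries from B3LYP-D3(BJ)/def2-SVP in the gas phase wherever nothing else is named, with each barrier counted from the complex of the two partners.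

What does bending each partner into shape cost? The electronic distortion energy of partner A at B3LYP-D3(BJ)/def2-SVP in the gas phase, 18.3 kcal/mol, is larger than that of partner B, 5.0 kcal/mol. And what do the bent partners get back from each other? The calculation has an electronic interaction energy of -22.8 kcal/mol between the two distorted partners at the transition state at B3LYP-D3(BJ)/def2-SVP in the gas phase.

How high is the climb, then? The calculation gives a barrier of 15.6 kcal/mol in free energy (low modes after Grimme, 1 atm) above the complex of the two partners at ωB97M-V/def2-TZVP//B3LYP-D3(BJ)/def2-SVP in the gas phase.

Where does the step end? The computed path closes with a reaction energy in free energy (low modes after Grimme, 1 atm) between the minima at the two ends of the path at ωB97M-V/def2-TZVP//B3LYP-D3(BJ)/def2-SVP in the gas phase that comes to -27.5 kcal/mol.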